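Student: In `N/[C:6](CC=[C:3]=[CH2:8])=[CH:7]\[CH3:2]>>N[C:6]1([CH:7]=[CH2:2])CC=[C:3]1[CH3:8]`, which bonds change, and how far has each come at the saddle point?

Tutor: Look at the ring of six atoms in which everything happens: H2, C2, C7, C6, C3 and C8. In the reactant `[CH2:8]=[C:3]=CC/[C:6](N)=[CH:7]/[CH3:2]`, H2 sits on the methyl carbon C2, which hangs on the alkene carbon C7. C7 is double-bonded to C6, the carbon that carries the amino group. Two carbons further on comes the allene, with C3 as its central carbon and C8 as its terminal methylene.

Now set the product `[CH2:2]=[CH:7][C:6]1(N)CC=[C:3]1[CH3:8]` beside it. C8-H2 forms, and C8 is a methyl group there. C2-H2 breaks. C6-C3 forms, and with the two linking carbons this new bond closes a four-membered ring. Around these three, the double bonds are redrawn. C2-C7 rises to a double bond, giving a vinyl group on C6. C6-C7 drops to a single bond. C8-C3 drops to a single bond as well, while the other allene double bond stays and is now inside the small ring.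

What do the three distances look like at the saddle point? The calculation gives lengths of 1.38 Å for C8-H2 and 2.10 Å for C6-C3 and 1.49 Å for C2-H2 at the transition state.

Distances to hydrogen and distances between carbons are hard to set against each other, so bond orders help. A word on what they mean: the bond orders are of Wiberg's kind, in the IAO basis and the charges are IAO charges, at B3LYP-D3(BJ)/def2-SVP on the data set's geometries. For the hydrogen, held between its two carbons, the calculation finds that C2-H2 and C8-H2 are about equally far along at the transition state. In shares of the whole change, C2-H2 has made 57% of its change in bond order at the transition state, and C8-H2 has made 54% of its change in bond order. And the ring-closing bond? Here C6-C3 has made 38% of its change in bond order. What of the two carbon-carbon bonds on the side that gives up the hydrogen? The calculation gives a C2-C7 bond order of 1.38 and a C6-C7 bond order of 1.38. Where does the saddle point stand between the two sides? By these measures the transition state is central.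

Now the energies, and a convention for them: unless something else is named, an energy here is an electronic energy at B3LYP-D3/TZVP in the gas phase, and a barrier is counted from the reactant as the data set optimised it on its own. The energies are the RGD1 data set's own, at B3LYP-D3/TZVP; the set assigned the saddle point to this reaction with a trained classifier and reports no path followed from it at a DFT level; bond orders and charges are ours, at B3LYP-D3(BJ)/def2-SVP on the data set's geometries. How high is the climb? The calculation gives a barrier of 53.1 kcal/mol in electronic energy at B3LYP-D3/TZVP in the gas phase (above the reactant as the data set optimised it on its own). How do the open chain and the four-membered ring compare? The calculation gives a reaction energy of 6.0 kcal/mol in electronic energy at B3LYP-D3/TZVP in the gas phase (between the molecules of the two sides, each as the data set optimised it on its own). For the way back, ring opening with return of H2 to C2, it gives a reverse barrier of 47.2 kcal/mol in electronic energy at B3LYP-D3/TZVP in the gas phase (above the product as the data set optimised it on its own).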